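The forecaster's first thought on seeing `O=C1CC[N+:1](=[CH2:3])[N-:9]1.Clc1cccc([C:5]#[CH:6])c1>>O=C1CC[N:1]2[CH2:3][CH:6]=[C:5](c3cccc(Cl)c3)[N:9]12` was that the carbonyl beside N9 should calm that anionic nitrogen. As drawn, from left to right, this step is a 1,3-dipolar cycloaddition of an azomethine imine to an alkyne. Partner A is `[CH2:3]=[N+:1]1CCC(=O)[N-:9]1`, which bears N1, C3 and N9, and partner B is `[CH:6]#[C:5]c1cccc(Cl)c1`, which bears C5 and C6. N1 is doubly bonded to the methylene carbon C3 and singly bonded to N9, and N9 is joined to the ring carbonyl. The drawing gives C5 the aryl ring with its chlorine and leaves C6 as the terminal carbon with its hydrogen. C3-C6 and N9-C5 are the two bonds that form, C3-N1 drops to a single bond, and C6-C5 drops to a double bond.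

The forecaster mistook N9 for the less nucleophilic end of partner A, though in an azomethine imine that nitrogen is the more nucleophilic end. It expected the chlorine to make the triple bond slightly more accepting. The forecaster argued that conjugation with the ring should put the larger acceptor coefficient on C6. The forecaster thought the aryl-bearing C5 would be harder to reach than the open terminal C6. The forecaster concluded that C3-C6 should be clearly further along than N9-C5 at the transition state. It expected the shorter of the two lengths on C3-C6 and the longer on N9-C5. It reasoned that the new ring arrangement would be only partly developed at that point and that the reaction would release a great deal of energy. The forecaster judged that the transition state should be central. The forecaster thought the electronic barrier should stay moderate. It reasoned that joining two molecules would cost translational and rotational entropy and that this cost would add to the free energy barrier.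

Now to the calculation, where what follows is free energy (harmonic, 1 M) at ωB97M-V/def2-TZVP on geometries from B3LYP-D3(BJ)/def2-SVP in the gas phase, with each barrier counted from the separated molecules, wherever nothing else is named. Start with the electronic energy alone, which gives a barrier that comes to 3.0 kcal/mol in electronic energy above the separated molecules at B3LYP-D3(BJ)/def2-SVP in the gas phase. Counted as free energy, the step has a barrier that comes to 20.1 kcal/mol in free energy (harmonic, 1 M) above the separated molecules at ωB97M-V/def2-TZVP//B3LYP-D3(BJ)/def2-SVP in the gas phase. The blind forecast of 25.0 kcal/mol for the barrier in free energy (harmonic, 1 M) above the separated molecules at ωB97M-V/def2-TZVP//B3LYP-D3(BJ)/def2-SVP in the gas phase turned out 4.9 kcal/mol too high. The whole step comes with a reaction energy that comes to -41.6 kcal/mol in free energy (harmonic, 1 M) between the separate, relaxed molecules of the two sides at ωB97M-V/def2-TZVP//B3LYP-D3(BJ)/def2-SVP in the gas phase.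

What does it cost to bring the partners into shape? The electronic distortion energy of partner A at B3LYP-D3(BJ)/def2-SVP in the gas phase, 10.6 kcal/mol, is larger than that of partner B, 8.9 kcal/mol. Against that stands an electronic interaction energy of -16.4 kcal/mol between the two distorted partners at the transition state at B3LYP-D3(BJ)/def2-SVP in the gas phase. On the orbitals of the two partners, the gap from the HOMO of partner B to the LUMO of partner A at B3LYP-D3(BJ)/def2-SVP, 5.1 eV, is larger than the gap from the HOMO of partner A to the LUMO of partner B at B3LYP-D3(BJ)/def2-SVP, 4.8 eV.

Now the geometry of the saddle point. The optimised structure has C3-C6 at 2.11 Å at the transition state, and the path goes on to C3-C6 at 1.51 Å at the product end of the path. The blind forecast of 2.15 Å for C3-C6 at the transition state turned out 0.04 Å too long, which counts as a hit. The new bond to nitrogen stands at N9-C5 at 2.53 Å, and the path ends with N9-C5 at 1.40 Å at the product end of the path. The blind forecast of 2.40 Å for N9-C5 at the transition state turned out 0.13 Å too short, which counts as a hit. The structure carries a single imaginary frequency of 373i cm-1, and in that motion C3-C6 makes up 86% of the stretching of the two forming bonds in the imaginary mode.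

The last question is how far the bonds have come. Here by bond order is meant the Wiberg bond order in the IAO basis, by charge the IAO charge, at B3LYP-D3(BJ)/def2-SVP. The two new bonds show a C3-C6 bond order of 0.38 at the transition state and an N9-C5 bond order of 0.17. The drawn multiple bonds stand at a C3-N1 bond order of 1.38 and a C6-C5 bond order of 2.47. C3-C6 has made 37% of its change in bond order, and N9-C5 has made 16% of its change in bond order. On average the two forming bonds stand at 26% of their change in bond order. The blind forecast that the transition state would be central does not hold: this is an early transition state.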